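Here is our step; read it from the left: `FC(F)[C:9]#[N+:4][S-:7].CC[C:6](C1CC1)=[O:2]>>CC[C@:6]1(C2CC2)[S:7][N:4]=[C:9](C(F)F)[O:2]1`. What sits on the reacting atoms as drawn? Take the left-hand molecule, `FC(F)[C:9]#[N+:4][S-:7]`. On C9 you find a difluoromethyl group, a carbon bearing two fluorines and one hydrogen. C9 is triple-bonded to N4, and N4 is bonded to S7, which bears nothing else. N4 carries a formal positive charge and S7 a formal negative charge. Now the partner, `CC[C:6](C1CC1)=[O:2]`, a ketone. Its carbonyl carbon C6 bears an ethyl group and a cyclopropyl group, a three-membered carbon ring attached through one of its carbons. O2 is double-bonded to C6 and bears nothing else.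

The step drawn here, read from left to right, is a 1,3-dipolar cycloaddition of a nitrile sulfide to a carbonyl group.

Which atoms pair up? Follow the labels. The carbon of the nitrile sulfide meets the carbonyl oxygen: C9-O2 forms. The sulfur meets the carbonyl carbon: S7-C6 forms. That makes two new bonds, and the drawing shows none broken outright. C9-N4 drops to a double bond, and O2-C6 drops to a single bond. The nitrogen-sulfur bond stays single as drawn, and the ethyl, cyclopropyl and difluoromethyl groups stay where they were.

What do you have at the end? You have a neutral five-membered ring of C6, S7, N4, C9 and O2. C6 now bears four different groups and is drawn with a defined configuration: the ethyl group, the cyclopropyl group, O2 and S7. N4 and S7 carry no formal charge.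

Gas phase, electronic energies, barriers from the separated molecules; the geometries come from B3LYP-D3(BJ)/def2-SVP. The barrier of this step: 3.3 kcal/mol at B3LYP-D3(BJ)/def2-SVP; 6.4 kcal/mol at ωB97M-V/def2-TZVP; the move, +3.1 kcal/mol. Among the 35 steps of its class computed alike the median move is +2.9 kcal/mol; between +2.0 kcal/mol and +3.9 kcal/mol lie eight of ten: this step lies inside that span. Add the class's median to a barrier at B3LYP-D3(BJ)/def2-SVP: in eight of ten or more of these steps the sum lay within 1.0 kcal/mol of the barrier at ωB97M-V/def2-TZVP; on a next step of the class allow for as much. On this step itself 3.3 kcal/mol with the median added gives 6.2 kcal/mol, 0.2 kcal/mol from the 6.4 kcal/mol at ωB97M-V/def2-TZVP: within that allowance; with nothing added the two barriers lie 3.1 kcal/mol apart; this step is itself among the 35 steps counted.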